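The forecaster could see the structures of the reaction, `C[N+:5](=[CH2:8])[N-:3]C(=O)C(F)(F)F.FC(F)(F)C[C:4]#[CH:9]>>C[N:5]1[CH2:8][CH:9]=[C:4](CC(F)(F)F)[N:3]1C(=O)C(F)(F)F`, along with the bonds that change, the level, the medium and the question asked. It could not see a single number of the calculation.

What exactly is drawn? As drawn, from left to right, this step is a 1,3-dipolar cycloaddition of an azomethine imine to an alkyne. Partner A is `[CH2:8]=[N+:5](C)[N-:3]C(=O)C(F)(F)F`, which bears N3, N5 and C8, and partner B is `[CH:9]#[C:4]CC(F)(F)F`, which bears C4 and C9.

How are the reacting atoms joined? In partner A, N5 carries a methyl group and the formal positive charge, and it is double-bonded to C8, a methylene end. N3 is joined to N5, bears the formal negative charge and carries the trifluoroacetyl group. N3, N5 and C8 thus make a chain of three atoms. In partner B, C9 is the terminal carbon of the triple bond, and C4 carries a methylene group that bears a trifluoromethyl group. Two bonds form, C8-C9 and N3-C4, so the ends of the chain meet the ends of the triple bond. C8-N5 drops to a single bond, and C9-C4 is drawn as a double bond on the product side. The product is a five-membered ring. It keeps the methyl group and the trifluoroacetyl group on its two neighbouring nitrogens.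

How long should the forming bonds be? The forecaster reasoned that the trifluoroacetyl group would pull the lone pair of N3 into the carbonyl and that N3 would be a weaker nucleophilic end for it. It thought that C8 would stay the more open end of partner A, and it mistook C8 for the more electron-rich end, which in an azomethine imine is the terminal nitrogen, here N3. It expected the trifluoromethyl group to make C9 somewhat more electrophilic. It concluded that C8-C9 would be the shorter of the forming bonds at the transition state and that N3-C4 would be the longer.

How high should the barrier be? The forecaster judged that an alkyne would be a poorer partner than an activated alkene and that the acyl group would damp the reactivity of the dipole. It reasoned that bringing two molecules together would add an entropic cost to the free-energy barrier.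

Where should the transition state sit on the path? The forecaster argued that the exchange of two pi bonds for two single bonds would release a great deal of energy. It concluded that the transition state would be early.

Now to the calculation, with the shape of the path as the opening question. How many stages are there? The path runs in one stage.

What do the forming bonds look like at the saddle point? The optimised structure has C8-C9 at 2.26 Å at the transition state. The forecast of 2.20 Å for C8-C9 is 0.06 Å shorter than the calculated value and counts as a hit. The same structure has N3-C4 at 2.36 Å. The forecast of 2.50 Å for N3-C4 is 0.14 Å longer than the calculated value and counts as a hit. The ring of the product then has C8-C9 at 1.51 Å at the product end of the path and N3-C4 at 1.43 Å.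

How far have the bonds changed at the saddle point? The bond orders are of Wiberg's kind, in the IAO basis and the charges are IAO charges, at B3LYP-D3(BJ)/def2-SVP. The two forming bonds carry a bond order of 0.29 for C8-C9 at the transition state and a bond order of 0.20 for N3-C4. The bonds present from the outset carry a bond order of 1.46 for C8-N5 and a bond order of 2.58 for C9-C4. C8-C9 has made 27% of its change in bond order, and N3-C4 has made 19% of its change in bond order. On average the two forming bonds stand at 23% of their change in bond order. The blind forecast that the transition state would be early holds: this is an early transition state.

How are the energies to be read from here on? Unless the sentence names something else, read every energy as free energy (harmonic, 1 atm) at ωB97X-D/def2-TZVP on geometries from B3LYP-D3(BJ)/def2-SVP in the gas phase and every barrier as measured from the separated molecules.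

Which orbitals of the two partners face each other across the narrower gap? Partner A has the HOMO of partner A at -6.7 eV at B3LYP-D3(BJ)/def2-SVP and the LUMO of partner A at -2.2 eV at B3LYP-D3(BJ)/def2-SVP. Partner B has the HOMO of partner B at -7.9 eV at B3LYP-D3(BJ)/def2-SVP and the LUMO of partner B at 0.5 eV at B3LYP-D3(BJ)/def2-SVP. The gap from the HOMO of partner B to the LUMO of partner A at B3LYP-D3(BJ)/def2-SVP, 5.7 eV, is smaller than the gap from the HOMO of partner A to the LUMO of partner B at B3LYP-D3(BJ)/def2-SVP, 7.2 eV.

What does each partner pay for its distortion, and what comes back from their contact? The electronic distortion energy of partner B at B3LYP-D3(BJ)/def2-SVP in the gas phase, 7.9 kcal/mol, is smaller than that of partner A, 20.9 kcal/mol. The 20.9 kcal/mol of electronic energy to distort partner A, the 7.9 kcal/mol of electronic energy to distort partner B and the electronic interaction energy of -21.0 kcal/mol between them add up to the barrier of 7.8 kcal/mol in electronic energy above the separated molecules at B3LYP-D3(BJ)/def2-SVP in the gas phase.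

What remains is the free energy of the step and of the climb. The step as a whole comes to a -40.9 kcal/mol reaction energy at ωB97X-D/def2-TZVP//B3LYP-D3(BJ)/def2-SVP in the gas phase, in free energy (harmonic, 1 atm), between the separate, relaxed molecules of the two sides. The climb to the transition state comes out as a barrier of 29.9 kcal/mol at ωB97X-D/def2-TZVP//B3LYP-D3(BJ)/def2-SVP in the gas phase, in free energy (harmonic, 1 atm), above the separated molecules. The blind forecast of 26.0 kcal/mol for the barrier in free energy (harmonic, 1 atm) above the separated molecules at ωB97X-D/def2-TZVP//B3LYP-D3(BJ)/def2-SVP in the gas phase lies 3.9 kcal/mol under the calculated value.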